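`CCC[c:11]1[n:10][n:8][cH:1][n:9][n:5]1.CO[C:2]#[CH:3]`

Look at the bonds that have to be made in this reaction, C11-C3 and C1-C2: `CCC[c:11]1[n:10][n:8][cH:1][n:9][n:5]1.CO[C:2]#[CH:3]>>CCC[C@:11]12[N:10]=[N:8][C@H:1]([N:9]=[N:5]1)[C:2](OC)=[CH:3]2`. The step drawn here, read from left to right, is a Diels-Alder reaction of an azine with an alkyne. What are you starting from? The azine is `CCC[c:11]1[n:10][n:8][cH:1][n:9][n:5]1`, a six-membered ring of four nitrogens and two carbons. On that ring, a propyl group stands on C11 and a hydrogen on C1. The alkyne is `[CH:3]#[C:2]OC`, and here C2 carries a methoxy group while C3 carries a hydrogen. What do you end up with? The product is `CCC[C@:11]12[CH:3]=[C:2](OC)[C@H:1]([N:8]=[N:10]1)[N:9]=[N:5]2`, a bicyclic molecule with C11 and C1 as its bridgeheads. Three bridges of two atoms each link them: N10 and N8, N5 and N9, C3 and C2. Which bonds are gone? As drawn, no pair of bonded atoms comes apart, but you still have to track the bonds between them. C11-N5, C11-N10, N9-C1 and N8-C1 each drops to a single bond. N5-N9 rises to a double bond, and N10-N8 likewise. C3-C2, a triple bond in the alkyne, is a double bond in the product. Reaction energies are differences between the separate, relaxed molecules of the two sides; the energies are electronic, in the gas phase; the geometries come from B3LYP-D3(BJ)/def2-SVP and stay the same at both levels. For this step the calculation gives a reaction energy of -40.6 kcal/mol at B3LYP/def2-SVP and of -48.0 kcal/mol at B3LYP-D3(BJ)/def2-SVP; the shift is -7.4 kcal/mol. In this class, with 182 steps counted, the median shift is -8.8 kcal/mol and eight of ten fall between -11.0 kcal/mol and -6.9 kcal/mol; among those counted, this step lies inside that span. For a further step in this class, the reaction energy at B3LYP-D3(BJ)/def2-SVP is estimated as the one at B3LYP/def2-SVP less 8.8 kcal/mol, give or take 2.2 kcal/mol (how far that span reaches from its median); such a margin covers the move from one level to the other and says nothing of the error left at the second. For this step the rule yields -40.6 kcal/mol less 8.8 kcal/mol, that is -49.4 kcal/mol; the value computed at B3LYP-D3(BJ)/def2-SVP is -48.0 kcal/mol, 1.4 kcal/mol away, inside the margin; taken over unchanged, the value at B3LYP/def2-SVP would lie 7.4 kcal/mol from the one at B3LYP-D3(BJ)/def2-SVP.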